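What the forecaster could see was the drawing of the step, the list of bonds that change, the level and the medium. What it could not see was any number from the calculation: no energy, no distance, no bond order. The drawing is `Fc1ccc([C:5]#[N+:8][CH2-:9])cc1.C/[CH:1]=[CH:7]\C=O>>C[C@H:1]1[C:5](c2ccc(F)cc2)=[N:8][CH2:9][C@H:7]1C=O`. The step drawn here, read from left to right, is a 1,3-dipolar cycloaddition of a nitrile ylide to an alkene. Partner A is `[CH2-:9][N+:8]#[C:5]c1ccc(F)cc1`, which bears C5, N8 and C9, and partner B is `C/[CH:1]=[CH:7]\C=O`, which bears C1 and C7.

Read the drawing from the left. In partner A an aryl ring with a fluorine opposite its point of attachment is bound to C5, C5 is joined to N8 by a triple bond, and N8 carries C9, a methylene end with a formal negative charge against the formal positive charge on N8. In partner B the double bond joins C1, which carries a methyl group, to C7, which carries a formyl group. Two bonds form, C5-C1 and C9-C7, while C5-N8 drops to a double bond and C1-C7 drops to a single bond. The product has a five-membered ring with one nitrogen in it. The aryl ring and the methyl group end up on neighbouring ring carbons, and the formyl group ends up on the carbon next to the methylene.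

The forecaster reasoned that the formyl group would pull electron density out of the double bond. It thought C1 would be the more electrophilic end of partner B. The forecaster expected the filled orbital of partner A to meet the empty orbital of partner B, with the largest lobes at C5 and C1. It concluded that C5-C1 should be the shorter of the two forming bonds at the transition state, and that C9-C7 should stay noticeably longer. The forecaster guessed a distance for each of them.

The forecaster reasoned that a reactive partner A and an activated double bond would pull the barrier down. It argued that the methyl group on C1 would add some resistance, and that bending the two partners would cost energy. From these opposing pulls the forecaster guessed a figure for the barrier. The forecaster expected both forming bonds to stand far from their final lengths. It pictured the aryl ring as still conjugated with a nearly linear partner A. It concluded that the transition state would be early.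

The calculation locates a saddle point with a single imaginary frequency of 224i cm-1. The transition state has the s-trans shape: the oxygen of the carbonyl group on C7 lies on the side of its bond to C7 away from the double bond C1-C7. The next question is the gap between the aryl-bearing carbon and the methyl-bearing carbon. The optimised structure has C5-C1 at 2.32 Å at the transition state. The forecast of 2.27 Å for C5-C1 turned out 0.05 Å too short, which counts as a hit. Across the other gap, between the methylene end and the formyl-bearing carbon, the structure has C9-C7 at 2.69 Å. The forecast of 2.62 Å for C9-C7 turned out 0.07 Å too short, which counts as a hit. For scale, the path closes with C5-C1 at 1.53 Å at the product end of the path and C9-C7 at 1.55 Å.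

Now the energy of the step. Energies are given in electronic energy at ωB97M-V/def2-TZVP//B3LYP-D3(BJ)/def2-SVP in the gas phase and a barrier is counted from the separated molecules, unless something else is named. Over the whole step the calculation gives a -74.8 kcal/mol reaction energy at ωB97M-V/def2-TZVP//B3LYP-D3(BJ)/def2-SVP in the gas phase, in electronic energy, between the separate, relaxed molecules of the two sides. The climb comes in two forms, one for each starting point. One figure is a barrier of 6.3 kcal/mol at ωB97M-V/def2-TZVP//B3LYP-D3(BJ)/def2-SVP in the gas phase, in electronic energy, above the complex of the two partners. The other is a barrier of 0.8 kcal/mol at ωB97M-V/def2-TZVP//B3LYP-D3(BJ)/def2-SVP in the gas phase, in electronic energy, above the separated molecules. The blind forecast of 7.0 kcal/mol for the barrier in electronic energy above the separated molecules at ωB97M-V/def2-TZVP//B3LYP-D3(BJ)/def2-SVP in the gas phase turned out 6.2 kcal/mol too high.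

That leaves the look of the transition state. How far the bonds have come takes a measure of its own: bond orders are Wiberg bond orders in the IAO basis and charges are IAO charges, at B3LYP-D3(BJ)/def2-SVP. The new bonds show C5-C1 with a bond order of 0.27 at the transition state and C9-C7 with a bond order of 0.14. The bonds already present show C1-C7 with a bond order of 1.58 and C9-N8 with a bond order of 1.52. Between the partners, partner A has given up 0.21 e of charge at the transition state, and partner B has taken up 0.21 e of charge at the transition state. The two forming bonds stand at a synchronicity of 0.70 at the transition state. Measured along the whole path, C5-C1 stands at 27% of its change in bond order at the transition state, and C9-C7 stands at 15% of its change in bond order. On average the two forming bonds stand at 21% of their change in bond order. The blind forecast that the transition state would be early holds: this is an early transition state.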